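Give a synthetic chemist this step on a napkin and the position is the one the forecaster was in: the structures, the bonds that change, the level of theory, the medium and the question were on the table, and every number of the calculation stayed out of sight. The step as drawn is `COC(=O)[C:3](/[CH:2]=[N:7]/C[Si](C)(C)C)=[N+:8]=[N-:6]>>COC(=O)[c:3]1[cH:2][n:7](C[Si](C)(C)C)[n:6][n:8]1`. The step drawn here, read from left to right, is a ring closure of an alpha-diazoimine to a 1,2,3-triazole.

Start with what the drawing shows. On the left is an open chain. C3 carries the methyl ester and the diazo unit, with N8 bound to C3 and N6 at the outer end. C3 is also joined to C2, and C2 is double-bonded to N7, the imine nitrogen, which bears the trimethylsilylmethyl group. On the right is a five-membered ring holding three nitrogens and two carbons. The ester stays on a ring carbon and the silyl group stays on a ring nitrogen. N7-N6 is the one new bond, and it closes the ring.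

The forecaster pictured the lone pair on N7 reaching over to N6. It reasoned that the drawn imine geometry would leave that lone pair aimed at N6 already. The forecaster expected that the imine would need no isomerization, only a cheap rotation about C2-C3. The ester on C3 should pull density away from the diazo carbon, and the forecaster mistakenly took that to make N6 a somewhat poorer acceptor, though such a pull makes it a better one. The same ester should also steady the open chain a little. The forecaster judged that these effects, as it saw them, would push the barrier up a bit. It also argued that this closure should be easy by nature, since the two nitrogens would already be aligned in a conjugated chain. The forecaster concluded with one figure for the barrier from these opposing pulls. It also expected the ring closure to release a lot of energy. Because of that release, the transition state should come early on the path. The new N7-N6 distance should still be long at that point.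

Now to what the calculation finds. Unless something else is named, an energy here is an electronic energy at ωB97M-V/def2-TZVP on geometries from B3LYP-D3(BJ)/def2-SVP in the gas phase, and a barrier is counted from the reactant at its lowest located minimum. The saddle point has a single imaginary frequency of 166i cm-1. The path runs in two stages through a single transition state, with no minimum between them.

Does the surrounding medium move the barrier? Going from the gas phase to the SMD (solvation model based on density) continuum model of acetonitrile at B3LYP-D3(BJ)/def2-SVP, in electronic energy, moves the barrier, counted from the reactant at its lowest located minimum, by 0.9 kcal/mol, which counts as about the same. Then, for the other solvent, going from the gas phase to the SMD (solvation model based on density) continuum model of toluene at B3LYP-D3(BJ)/def2-SVP, in electronic energy, moves the barrier, counted from the reactant at its lowest located minimum, by 0.8 kcal/mol, which counts as about the same.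

How high is the climb? Keeping the structures of the saddle point and of the minima on both sides as B3LYP-D3(BJ)/def2-SVP gave them, the barrier in electronic energy above the reactant at its lowest located minimum in the gas phase is 6.8 kcal/mol at B3LYP-D3(BJ)/def2-SVP, 7.2 kcal/mol at B3LYP/6-31G(d), 7.8 kcal/mol at B3LYP-D3(BJ)/def2-TZVP, 9.5 kcal/mol at ωB97X-D/def2-TZVP and 9.2 kcal/mol at ωB97M-V/def2-TZVP. The blind forecast of 14.0 kcal/mol for the barrier in electronic energy above the reactant at its lowest located minimum at ωB97M-V/def2-TZVP//B3LYP-D3(BJ)/def2-SVP in the gas phase came out 4.8 kcal/mol too high. Over the whole step, the calculation gives a reaction energy of -23.0 kcal/mol in electronic energy between the separate, relaxed molecules of the two sides at ωB97M-V/def2-TZVP//B3LYP-D3(BJ)/def2-SVP in the gas phase.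

Next, the geometry of the ring closure. The optimised structure has N7-N6 measuring 2.28 Å at the transition state. The forecast of 2.00 Å for N7-N6 came out 0.28 Å too short. For scale, the path ends with N7-N6 measuring 1.35 Å at the product end of the path.

By bond order is meant the Wiberg bond order in the IAO basis, by charge the IAO charge, at B3LYP-D3(BJ)/def2-SVP. How far have the bonds moved at the top of the climb? The new bond and its neighbour in the diazo unit stand at N7-N6 with a bond order of 0.30 at the transition state and N8-N6 with a bond order of 2.24. Along the carbon end of the chain, the computed structure has C2-C3 with a bond order of 1.12 and N7-C2 with a bond order of 1.77. The two nitrogens that join carry charges too, and the imine nitrogen goes from N7 with a charge of -0.29 e at the reactant end of the path to N7 with a charge of -0.23 e at the transition state. Its partner at the outer end of the diazo unit goes from N6 with a charge of -0.04 e at the reactant end of the path to N6 with a charge of -0.03 e at the transition state. N7-N6 has made 21% of its change in bond order. The blind forecast that the transition state would be early holds: the transition state is early.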